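`C[C@@:9]1(c2ccncc2)[CH:3]=[CH:2][C:8]1=O`

Which bonds change when the four-membered ring of this ketone opens, and how high is the barrier of that step? C9, a ring carbon with four carbon neighbours, bears a methyl group and a pyridine ring, joined through the pyridine carbon opposite the nitrogen. Next to C9 in the four-membered ring stand C8, the carbonyl carbon, and C3, which bears one hydrogen and is double-bonded to C2. C2 bears one hydrogen as well and is bonded to C8. The reaction as drawn is `C[C@@:9]1(c2ccncc2)[CH:3]=[CH:2][C:8]1=O>>C/[C:9](c1ccncc1)=[CH:3]/[CH:2]=[C:8]=O`. As drawn, from left to right, this step is an electrocyclic ring opening of a cyclobutenone to a vinylketene. The bond that breaks is C8-C9, and with it the four-membered ring is lost. C2-C3 drops to a single bond. C8-C2 and C3-C9 each rise to a double bond. In the product, `C/[C:9](=[CH:3]/[CH:2]=[C:8]=O)c1ccncc1`, C8 is a chain end with two double bonds, one to oxygen and one to C2, and C9 bears the methyl group, the pyridine ring and the new double bond to C3. Gas phase, electronic energies, barriers from the minimum at the reactant end of the path; the geometries come from B3LYP-D3(BJ)/def2-SVP. At M06-2X/def2-TZVP this step's barrier is 26.1 kcal/mol, at ωB97M-V/def2-TZVP 27.5 kcal/mol: a move by +1.4 kcal/mol. The median move among 127 steps of its class computed alike is +1.0 kcal/mol; eight of ten of those steps lie between +0.6 kcal/mol and +1.5 kcal/mol: this step lies inside that span. For a next step computed alike expect the barrier at ωB97M-V/def2-TZVP within 0.5 kcal/mol of its barrier at M06-2X/def2-TZVP plus the class's median: among the steps counted the allowance covered eight of ten or more. Taken as it is, this step's barrier at M06-2X/def2-TZVP misses the one at ωB97M-V/def2-TZVP by 1.4 kcal/mol; once the median is added the distance is 0.4 kcal/mol (the sum: 27.1 kcal/mol): within the allowance. This step is itself among the 127 steps counted.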